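Bonds to make and break, reading off `O=[N+]([O-])c1cccc(/[CH:3]=[S+:1]/[O-:2])c1.FC(F)(F)[C:4]#[CH:8]>>O=[N+]([O-])c1cccc([C@H:3]2[S:1][O:2][C:4](C(F)(F)F)=[CH:8]2)c1`: C3-C8 and O2-C4 are the two that form, and the drawing has none that breaks. As drawn, from left to right, this step is a 1,3-dipolar cycloaddition of a sulfine (a thiocarbonyl oxide) to an alkyne. This sulfine has two forms, and this step starts from the one with the larger group on carbon across from the oxygen; its barrier and reaction energy count from that form alone. Start with the sulfine. C3 carries one hydrogen and a benzene ring, and it is doubly bonded to S1; S1 has a formal plus charge and carries O2, which has a formal minus charge. A nitro group stands on that benzene ring, meta to C3. The other molecule is a terminal alkyne: C8 carries one hydrogen, C4 carries the trifluoromethyl group, and the two share a triple bond. That puts O2 on the carbon with the trifluoromethyl group and C3 on the end with the hydrogen. C3-S1 drops to a single bond, and C8-C4 is a double bond in the product. The product is a neutral five-membered ring of C3, S1, O2, C4 and C8, with S1 and O2 as neighbours in it and the formal charges gone. C3 is now a stereocentre, with hydrogen, the nitrophenyl group, S1 and C8 on it. The geometries are those optimised in the gas phase, and a solvent model enters by single-point energies on them; the level is B3LYP-D3(BJ)/def2-SVP throughout, and the kind of energy is electronic; every barrier is taken from the separated molecules. This step has a barrier of 8.7 kcal/mol in the gas phase and one of 9.5 kcal/mol in a conductor-like polarizable continuum model of toluene: the change of medium shifts the barrier by +0.8 kcal/mol. Among the steps counted for the class, 695 in all, the shift of the barrier has +1.7 kcal/mol as its median and +0.9 kcal/mol to +2.3 kcal/mol as the span of eight in ten; this step, itself counted, lies below that span. Should a further step of the class come up, the class's rule gives that step's barrier in the conductor-like model of toluene as the one in the gas phase plus 1.7 kcal/mol; the margin on that is 0.8 kcal/mol (so far does the span reach from its median); the margin speaks of the shift alone and leaves open whether the continuum model is right. On the present step 8.7 kcal/mol plus 1.7 kcal/mol comes out at 10.4 kcal/mol, beside 9.5 kcal/mol computed in the conductor-like model of toluene, so that 0.9 kcal/mol lies between the two, outside the margin; with nothing added the gap would be 0.8 kcal/mol: on this step the rule does worse than leaving the barrier as it is. A basis as small as def2-SVP describes oxidised sulfur poorly. B3LYP-D3(BJ)/def2-SVP puts this step's gas-phase barrier too low: on the same geometries ωB97M-V/def2-TZVP gives 17.5 kcal/mol.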